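Start with the diene `[CH2:9]=[CH:6][C:5](=[CH2:8])Br`. Bromine sits on C5, an inner carbon, and the methylene end C8 is bonded directly to C5. The other methylene end, C9, is bonded to C6, which bears a hydrogen and no bromine. In the aldehyde `CC[CH:1]=[O:3]`, an ethyl group sits on the carbonyl carbon C1, and O3 bears no group at all. The reacting atoms are two unlike diene ends and two unlike carbonyl atoms.

That leaves a fork: which diene end meets C1, and which meets O3? On the para path, `Br[C:5]([CH:6]=[CH2:9])=[CH2:8].CC[CH:1]=[O:3]>>CC[C@@H:1]1[CH2:9][CH:6]=[C:5](Br)[CH2:8][O:3]1`, the new bonds are C9-C1 and C8-O3, and the product is `CC[C@@H]1CC=C(Br)CO1`. On the meta path, `Br[C:5]([CH:6]=[CH2:9])=[CH2:8].CC[CH:1]=[O:3]>>CC[C@H:1]1[CH2:8][C:5](Br)=[CH:6][CH2:9][O:3]1`, the new bonds are C8-C1 and C9-O3, and the product is `CC[C@H:1]1[CH2:8][C:5](Br)=[CH:6][CH2:9][O:3]1`. Either way a six-membered ring closes with bromine on its double bond. C1-O3 drops to a single bond, C5-C8 and C6-C9 drop to single bonds, and C5-C6 rises to a double bond.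

Each of these two pairings goes by two names, exo and endo, with the same bonds changing under both names. There are four paths: exo para, exo meta, endo para and endo meta. Two questions stand open. Does the pairing of the ends change the barrier? Does the name exo or endo change it?

Next come the saddle points, where the reacting atoms form a ring of six atoms on all four paths. For what comes now, the bond orders are of Wiberg's kind, in the IAO basis and the charges are IAO charges, at B3LYP-D3(BJ)/def2-SVP. How far have the new bonds come? The two forming bonds have made 41% of their change in bond order on average at the transition state of the exo para path, with a synchronicity of 0.92 at the transition state of the exo para path. Next, the two forming bonds have made 40% of their change in bond order on average at the transition state of the exo meta path, with a synchronicity of 0.87 at the transition state of the exo meta path. Turning to the endo names, the two forming bonds have made 43% of their change in bond order on average at the transition state of the endo para path, with a synchronicity of 0.91 at the transition state of the endo para path. Then the two forming bonds have made 42% of their change in bond order on average at the transition state of the endo meta path, with a synchronicity of 0.90 at the transition state of the endo meta path. As for the place on the path, the transition state is central in all four paths.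

How high does each path stand? Energies are given in electronic energy at ωB97M-V/def2-TZVP//B3LYP-D3(BJ)/def2-SVP in the gas phase, unless something else is named, and a barrier is counted from the separated molecules. The four transition states line up, in rising order of the barrier in electronic energy above the separated molecules at ωB97M-V/def2-TZVP//B3LYP-D3(BJ)/def2-SVP in the gas phase: the endo meta path, 25.4 kcal/mol; the exo meta path, 27.1 kcal/mol, and the endo para path, 27.9 kcal/mol, about the same; the exo para path, 29.2 kcal/mol.

Now the meta pair, which shares one set of new bonds under two names. The endo meta path is favoured over the exo meta path, of the paths computed. In numbers, the barrier in electronic energy above the separated molecules at ωB97M-V/def2-TZVP//B3LYP-D3(BJ)/def2-SVP in the gas phase of the endo meta path lies 1.7 kcal/mol below that of the exo meta path. With the name endo kept and the pairing changed, the barrier in electronic energy above the separated molecules at ωB97M-V/def2-TZVP//B3LYP-D3(BJ)/def2-SVP in the gas phase of the endo para path lies 2.5 kcal/mol above that of the endo meta path. The series as a whole has a range of 3.8 kcal/mol between the lowest and the highest value of the barrier in electronic energy above the separated molecules at ωB97M-V/def2-TZVP//B3LYP-D3(BJ)/def2-SVP in the gas phase in the series.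

What differs at the transition states? The charges on the diene ends are the place to look, with C9 bonding to C1 on the para paths and C8 bonding to C1 on the meta paths. The exo para path shows -0.29 e on C9 at the transition state of the exo para path and -0.13 e on C8. The exo meta path shows -0.30 e on C8 at the transition state of the exo meta path and -0.12 e on C9. The endo para path shows -0.29 e on C9 at the transition state of the endo para path and -0.14 e on C8. The endo meta path shows -0.31 e on C8 at the transition state of the endo meta path and -0.12 e on C9. Its carbonyl atoms carry 0.18 e on C1 and -0.44 e on O3. The carbonyl atoms of the endo para path carry 0.18 e on C1 at the transition state of the endo para path and -0.44 e on O3.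

Do the products differ as well? In rising order of the reaction energy in electronic energy between the separate, relaxed molecules of the two sides at ωB97M-V/def2-TZVP//B3LYP-D3(BJ)/def2-SVP in the gas phase: the endo meta path, -28.3 kcal/mol, and the exo meta path, -28.3 kcal/mol, and the endo para path, -27.9 kcal/mol, and the exo para path, -27.9 kcal/mol, about the same.

Last, the functional used for the geometries yields a set of barriers of its own. The exo paths come to a 24.3 kcal/mol barrier in electronic energy above the separated molecules at B3LYP-D3(BJ)/def2-SVP in the gas phase on the exo para path and a 22.2 kcal/mol barrier in electronic energy above the separated molecules at B3LYP-D3(BJ)/def2-SVP in the gas phase on the exo meta path. The endo paths come to a 22.8 kcal/mol barrier in electronic energy above the separated molecules at B3LYP-D3(BJ)/def2-SVP in the gas phase on the endo para path and a 20.0 kcal/mol barrier in electronic energy above the separated molecules at B3LYP-D3(BJ)/def2-SVP in the gas phase on the endo meta path.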